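`FC(F)(F)c1cccc(-c2ccc[c:4]([N:6]=[N+:5]=[N-:9])[n:7]2)c1`

Start on the pyridine ring. C4 is a ring carbon that carries the azide group through N6, and N7, the ring nitrogen, sits right beside C4. On the other side of N7 the neighbouring ring carbon holds a phenyl ring, and that phenyl ring has a trifluoromethyl group in the meta position. The azide itself is an open chain of three nitrogens, N6, N5 and N9, with N9 at its free end. As drawn, N5 has a formal plus charge and N9 a formal minus charge.

The step to follow is `FC(F)(F)c1cccc(-c2ccc[c:4]([N:6]=[N+:5]=[N-:9])[n:7]2)c1>>FC(F)(F)c1cccc(-c2ccc[c:4]3[n:6][n:5][n:9][n:7]23)c1`. As drawn, from left to right, this step is an azide-tetrazole ring closure.

Reactant and product hold the same atoms, and no hydrogen moves. The product is drawn with no formal charges at all. It has a new ring of five atoms fused to the old six-membered ring. The members of that new ring are C4, N6, N5, N9 and N7, and both C4 and N7 are shared between the two rings. The one new bond is N7-N9, between the free end of the azide and the ring nitrogen. Two further bonds are involved, C4-N6 and N5-N9. The phenyl ring and its trifluoromethyl group are drawn the same way on both sides.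

How many stages does the path have? The path has a single stage.

Throughout, energies are given in electronic energy at B3LYP-D3(BJ)/def2-SVP in the gas phase, unless something else is named, and a barrier is counted from the minimum at the reactant end of the path. In what comes, by bond order is meant the Wiberg bond order in the IAO basis.

Where does the transition state lie? The transition state lies at 50% of the stretch of the path in which the bonds change. And is that place early or late? Judged by how far the bond changes have come, the transition state is early.

How high is that saddle point? The climb comes out as a barrier in electronic energy above the minimum at the reactant end of the path at B3LYP-D3(BJ)/def2-SVP in the gas phase that comes to 21.0 kcal/mol. Beside that stands a barrier in electronic energy above the minimum at the reactant end of the path at ωB97M-V/def2-TZVP//B3LYP-D3(BJ)/def2-SVP in the gas phase that comes to 20.2 kcal/mol.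

Now to the atoms themselves, with N7 and N9 as the pair to look at. At 50% of the stretch of the path in which the bonds change the electronic energy at B3LYP-D3(BJ)/def2-SVP in the gas phase is 21.0 kcal/mol above the minimum at the reactant end of the path, with N7-N9 at 1.96 Å (bond order 0.47).

Where does N7-N9 reach the middle of its change? N7-N9 reaches half of its change at 60% of the stretch of the path in which the bonds change.

Then N7 and N9 once more. At 97% of the stretch of the path in which the bonds change the electronic energy at B3LYP-D3(BJ)/def2-SVP in the gas phase is 8.1 kcal/mol above the minimum at the reactant end of the path, with N7-N9 at 1.45 Å (bond order 1.09). At 97% of that stretch the path is not yet at its end: the energy there lies 4.4 kcal/mol above the minimum at the product end of the path. The calculation gives a reaction energy of 3.7 kcal/mol in electronic energy between the minima at the two ends of the path at B3LYP-D3(BJ)/def2-SVP in the gas phase. On the same geometries the more reliable ωB97M-V/def2-TZVP gives this step a reaction energy of -2.2 kcal/mol. In electronic energy the step is therefore downhill, not uphill.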